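`Cc1ccsc1-c1noc2c1ccc(OCC(=O)O)[c:1]2[I:2].[Cu:3]<-1([O:4]C)<-[n]2ccccc2-c2cccc[n]21`

I look first at the groups that sit on Cu3, and I draw the step.

`Cc1ccsc1-c1noc2c1ccc(OCC(=O)O)[c:1]2[I:2].[Cu:3]<-1([O:4]C)<-[n]2ccccc2-c2cccc[n]21>>[Cu:3]<-1([I:2])([O:4]C)([c:1]2c3c(c(no3)-c3c(C)ccs3)ccc2OCC(O)=O)<-[n]2ccccc2-c2[n]1cccc2`

The ligands on Cu3 at the start include bipyridine and methoxide. An arrow in the drawing is a bond whose two electrons come from the ligand. The bipyridine holds Cu3 through both ring nitrogens, and O4 carries a methyl group. The origin of both geometries and energies is OrbMol v2 (a neural network potential). On the other partner, C1 is a benzene carbon of a fused isoxazole, and it holds I2. Its ring neighbours carry the isoxazole oxygen and an oxyacetic acid group. A methylthiophene hangs on the isoxazole. The drawing shows an oxidative addition of an aryl halide to a neutral copper complex. By the drawing, Cu3-C1 and Cu3-I2 form while C1-I2 breaks. The end drawing lists the aryl carbon, the iodide, the methoxide and the bipyridine together on Cu3. The oxyacetic acid group and the methylthiophene stay unchanged there.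

The drawing leaves me some questions. How do the partners lie at the outset? At the start the two drawn molecules form one complex. At the start the aryl halide lies beside the complex and is not bound to Cu3, so the barrier holds its whole approach. How far does I2 travel from C1? C1-I2 moves from 2.07 Å through 2.32 Å at the top to 3.05 Å. What do the bonds around the metal do between the top and the finish? Cu3-C1 runs from 2.06 Å at the top to 1.88 Å at the finish. Cu3-I2 moves from 2.54 Å at the top to 2.50 Å at the finish. At the top Cu3-O4 is 1.93 Å, at the finish 1.84 Å. What happens to the angles at Cu3? The angle C1-Cu3-I2 moves from 59° at the top to 87° at the finish. At the top the angle O4-Cu3-C1 is 96°, at the finish 87°. Which spin state do I take? All three points were computed as singlets. OrbMol v2 approximates ωB97M-V/def2-TZVPD; a small network trained at that level on similar steps corrected the electronic energies. How tall is the climb? The measure is gas-phase electronic energy, from the starting minimum. The step costs a 30.5 kcal/mol barrier. A single conformer and arrangement of the partners was followed, and a lower one may exist. The second minimum sits 17.2 kcal/mol above the first, with a return barrier of 13.3 kcal/mol. The remaining steps of the cycle were not computed. Copper holds one nitrogen of the chelating ligand only loosely at the end of this step.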